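Consider what a forecaster had in hand before any calculation was consulted: the structures, the bonds that change, the level and the medium, with no energy, length or charge from the calculation itself. The reaction as drawn is `C[C:3](=O)[OH:4].N[CH:2]=O>>C[C:3](=O)[C:2](N)=O.[OH2:4]`. Here partner A is `N[CH:2]=O`, which bears C2 and H2, and partner B is `C[C:3](=O)[OH:4]`, which bears C3 and O4. C2 carries H2, the amino group and a carbonyl oxygen, and C3 carries the methyl group, O4 and a carbonyl oxygen. Two bonds form, C3-C2 and O4-H2, and two break, C2-H2 and C3-O4, and the reacting atoms make up a ring of four atoms at the transition state.

The forecaster reasoned that H2 would have to move in a tight geometry that could not be linear. It argued that the attack on C3 by a carbon losing its hydrogen would add to the cost. The forecaster judged that the amino group on C2 would make H2 less willing to leave. It reasoned that the hydroxyl on C3 would be a poor leaving group, with no proton relay beyond the migrating hydrogen. Nothing else in the gas phase would help, in the forecaster's view. From these considerations it settled on a figure for the barrier above the complex of the two partners. The forecaster expected the hydrogen transfer to be advanced, with C2-H2 stretched and C3-O4 lengthened, and it expected C3-C2 to be still forming. It reasoned that bond making and bond breaking would stand at a like stage, and it concluded that the transition state would be central.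

We take the height of the step next. The level is B3LYP-D3(BJ)/def2-SVP in the gas phase and the energies are given in electronic energy, unless something else is named; a barrier is counted from the complex of the two partners. For the climb the calculation gives a barrier of 79.9 kcal/mol in electronic energy above the complex of the two partners at B3LYP-D3(BJ)/def2-SVP in the gas phase. The blind forecast of 65.0 kcal/mol for the barrier in electronic energy above the complex of the two partners at B3LYP-D3(BJ)/def2-SVP in the gas phase lies 14.9 kcal/mol under the calculated value. The step as a whole comes with a reaction energy of 12.5 kcal/mol in electronic energy between the minima at the two ends of the path at B3LYP-D3(BJ)/def2-SVP in the gas phase. The energy of the saddle point can also be viewed partner by partner. The electronic distortion energy of partner B at B3LYP-D3(BJ)/def2-SVP in the gas phase, 38.3 kcal/mol, is larger than that of partner A, 27.3 kcal/mol. Between the two partners in those shapes stands an electronic interaction energy of 2.1 kcal/mol between the two distorted partners at the transition state at B3LYP-D3(BJ)/def2-SVP in the gas phase.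

The geometry begins at C2, where the bond to H2 breaks. The path runs from C2-H2 at 1.12 Å at the reactant end of the path to C2-H2 at 1.45 Å at the transition state. The forecast of 1.45 Å for C2-H2 is exactly the calculated value and counts as a hit. At C3 the bond to O4 breaks. The optimised structures show C3-O4 at 1.34 Å at the reactant end of the path and C3-O4 at 1.74 Å at the transition state. The forecast of 1.90 Å for C3-O4 is 0.16 Å longer than the calculated value. The new carbon-carbon bond shows C3-C2 at 2.12 Å, set against C3-C2 at 1.56 Å at the product end of the path. The new bond to oxygen shows O4-H2 at 1.20 Å at the transition state, set against O4-H2 at 0.98 Å at the product end of the path.

The saddle point carries a single imaginary frequency of 1620i cm-1. C2-H2 makes up 54% of the stretching of the four forming and breaking bonds in the imaginary mode, and O4-H2 makes up 45% of the stretching of the four forming and breaking bonds in the imaginary mode. For what comes next, charges are IAO charges and bond orders are Wiberg bond orders in the IAO basis. The migrating atom H2 carries 0.08 e on H2 at the reactant end of the path and 0.28 e on H2 at the transition state. Between the partners, partner A has given up 0.10 e of charge at the transition state, and partner B has taken up 0.10 e of charge at the transition state.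

There remains the question of how far each bond has come. C2-H2 stands at 62% of its change in bond order at the transition state, and C3-O4 stands at 54% of its change in bond order. O4-H2 stands at 51% of its change in bond order, and C3-C2 stands at 32% of its change in bond order. On average the four forming and breaking bonds stand at 50% of their change in bond order, with a synchronicity of 0.88 at the transition state. The blind forecast that the transition state would be central holds: this is a central transition state.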